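`COc1ccc([N:5]=[N+:3]=[N-:8])cc1.CS[C:7]#[CH:1]`

How high is the barrier when this azide meets this alkyne, and where on the path does it lie?

Start with the bonds that have to be made, N5-C7 and N8-C1. Here is the reaction as drawn: `COc1ccc([N:5]=[N+:3]=[N-:8])cc1.CS[C:7]#[CH:1]>>COc1ccc(-[n:5]2[n:3][n:8][cH:1][c:7]2SC)cc1`. As drawn, from left to right, this step is a 1,3-dipolar cycloaddition of an azide to an alkyne.

Now read the atoms off the structures. On the left, the azide `COc1ccc([N:5]=[N+:3]=[N-:8])cc1` holds a chain of three nitrogens: N5 is bonded to the benzene ring, which also carries the methoxy group, N3 sits in the middle of the chain, and N8 is its terminal atom. The alkyne `[CH:1]#[C:7]SC` has a triple bond between C7 and C1: C7 carries the sulfur with its methyl group, and C1 carries the hydrogen. So N5, the nitrogen on the benzene ring, has to bond to C7, the carbon with the sulfur, and the terminal nitrogen N8 has to bond to C1, the carbon with the hydrogen. On the right, `COc1ccc(-[n:5]2[n:3][n:8][cH:1][c:7]2SC)cc1` holds a five-membered ring of three nitrogens and two carbons. No bond is drawn as breaking: N5-N3, N3-N8 and C7-C1 stay in place as ring bonds.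

To follow the path, two conventions come in. Unless something else is named, barriers are counted from the complex of the two partners and given in electronic energy, in the gas phase, at B3LYP-D3(BJ)/def2-SVP. Also, by bond order is meant the Wiberg bond order in the IAO basis, by charge the IAO charge.

The atoms to watch are N5, C7, N8 and C1. In the calculation, at 26% of the stretch of the path in which the bonds change, the electronic energy at B3LYP-D3(BJ)/def2-SVP in the gas phase is 18.5 kcal/mol above the complex of the two partners, with N5-C7 at 2.31 Å (bond order 0.20), N8-C1 at 2.13 Å (0.29).

Where does the transition state lie? The transition state is reached at 30% of the stretch of the path in which the bonds change.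

How does that position read by the bond orders? Early or late is judged here by the bond orders: on average the two forming bonds have come 22% of their way at the transition state (early under 40%, late over 60%), which makes it early; the place on the way, in per cent of the stretch, is a second measure.

How high is the barrier? The computed climb is an 18.7 kcal/mol barrier in electronic energy above the complex of the two partners at B3LYP-D3(BJ)/def2-SVP in the gas phase. Beside it stands a 23.2 kcal/mol barrier in electronic energy above the complex of the two partners at ωB97M-V/def2-TZVP//B3LYP-D3(BJ)/def2-SVP in the gas phase.

The path has a single stage.

Turn again to N5, C7, N8 and C1 on the far side of the transition state. The calculation finds that at 74% of the stretch of the path in which the bonds change, the electronic energy at B3LYP-D3(BJ)/def2-SVP in the gas phase is 16.3 kcal/mol below the complex of the two partners, with N5-C7 at 1.83 Å (bond order 0.81), N8-C1 at 1.50 Å (1.07). The point at 74% of that stretch is not the path's end: its energy stands 48.2 kcal/mol above the minimum at the product end of the path. The step has a reaction energy of -64.5 kcal/mol in electronic energy between the minima at the two ends of the path at B3LYP-D3(BJ)/def2-SVP in the gas phase.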